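`C[C:4]#[N+:3][CH-:9][C:2](F)=[CH2:5]`

Both reactions run through the same five atoms, joined in the same chain: C4, N3, C9, C2, C5. The methyl group on C4 is common to both as well. For the fluoro member the step as drawn is `C[C:4]#[N+:3][CH-:9][C:2](F)=[CH2:5]>>C[C:4]1=[N:3][CH:9]=[C:2](F)[CH2:5]1`. C4-C5 forms, N3-C4 drops from a triple to a double bond, C2-C5 drops to a single bond and C9-C2 rises to a double bond. Each product holds a five-membered ring.

What differs is one group on C2: fluoro in `[CH2:5]=[C:2](F)[CH-:9][N+:3]#[C:4]C`, trimethylsilyl in `[CH2:5]=[C:2]([CH-:9][N+:3]#[C:4]C)[Si](C)(C)C`. That atom gains no new bond, yet two of its bonds change order, and it stands next to C5, the end of the chain where the new bond closes.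

What has to be known? Does a change on C2 reach the barrier at all, and in which direction? Does the new bond stand at a different point in the two transition states? Where does each step end?

The energies need a convention: unless something else is named, an energy here is an electronic energy at ωB97M-V/def2-TZVP on geometries from B3LYP-D3(BJ)/def2-SVP in the gas phase, and a barrier is counted from the reactant at its lowest located minimum. For the barrier itself, going from the trimethylsilyl member to the fluoro member raises the barrier in electronic energy above the reactant at its lowest located minimum at ωB97M-V/def2-TZVP//B3LYP-D3(BJ)/def2-SVP in the gas phase by 1.8 kcal/mol, from 10.2 kcal/mol to 12.0 kcal/mol.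

A barrier is one number and names no bond. The bond to ask about is C4-C5, the one bond that forms, closing beside the carbon that carries the group. By bond order is meant the Wiberg bond order in the IAO basis, at B3LYP-D3(BJ)/def2-SVP. How far has C4-C5 come in each member? Set side by side, the share of its change in bond order that C4-C5 has made at the transition state of the trimethylsilyl member, 24%, and that at the transition state of the fluoro member, 26%, are about the same. Where on the path do the two saddle points stand? The transition state is early in both members.

Then the far end: what energy separates each ring from its open chain? The reaction energy in electronic energy between the separate, relaxed molecules of the two sides at ωB97M-V/def2-TZVP//B3LYP-D3(BJ)/def2-SVP in the gas phase for the fluoro member, -45.7 kcal/mol, is higher than that for the trimethylsilyl member, -52.1 kcal/mol.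

One check remains: what barriers come from the energies at the level of the geometries themselves? The barrier in electronic energy above the reactant at its lowest located minimum at B3LYP-D3(BJ)/def2-SVP in the gas phase for the fluoro member, 15.2 kcal/mol, is higher than that for the trimethylsilyl member, 13.4 kcal/mol.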